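Trust nothing yet but the drawing. In `Clc1cccc([CH2:9][CH2:5][O:3][CH:2]=[O:1])c1`, C9 sits directly on the chlorine-bearing benzene ring and carries H9. Next to it stands the methylene carbon C5, which holds O3. O3 is joined to the formyl carbon C2, whose double bond goes to O1.

The step as drawn is `Clc1cccc([CH2:9][CH2:5][O:3][CH:2]=[O:1])c1>>[OH:1][CH:2]=[O:3].Clc1cccc([CH:9]=[CH2:5])c1`.

As drawn, from left to right, this step is an ester pyrolysis (syn elimination of an acid from a carboxylic or carbonic ester).

Three bonds are marked: H9-O1 forms, H9-C9 breaks and C5-O3 breaks. The drawing also demands more: C9-C5 rises to a double bond, O3-C2 rises to a double bond, and C2-O1 drops to a single bond.

What would one make of this with no calculation at hand? The forecaster reasoned that O1 would reach across to take H9 from C9 as C5-O3 stretched. It reasoned that no intermediate would appear, so the path should run through one transition state in one stage. The forecaster expected the rupture of C5-O3 to lead the formation of H9-O1, since the transfer of H9 should complete late. It judged that the breaking bond would look product-like and that the hydrogen transfer would lag, yet it judged that the transition state would be central overall. The forecaster argued that a formate should be among the easier esters to break up and that the benzylic hydrogen should lower the barrier further. It thought that a neutral cyclic hydrogen transfer should still hold the barrier up.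

Now test all that. Energies need a footing first: what follows is electronic energy at B3LYP-D3(BJ)/def2-SVP in the gas phase wherever nothing else is named, with each barrier counted from the minimum at the reactant end of the path. By bond order is meant the Wiberg bond order in the IAO basis.

Where do H9-O1, H9-C9 and C5-O3 stand near the start of the stretch? 1% into the stretch of the path in which the bonds change, the electronic energy at B3LYP-D3(BJ)/def2-SVP in the gas phase stands at 12.5 kcal/mol above the minimum at the reactant end of the path; H9-O1 is 1.84 Å long (bond order 0.04), H9-C9 is 1.09 Å long (0.87), C5-O3 is 1.54 Å long (0.87).

Where does the transition state lie? The transition state lies at 54% of the stretch of the path in which the bonds change. Look at H9 between O1 and C9, and at O3 beside C5: 54% into the stretch of the path in which the bonds change, the electronic energy at B3LYP-D3(BJ)/def2-SVP in the gas phase stands at 44.7 kcal/mol above the minimum at the reactant end of the path; H9-O1 is 1.26 Å long (bond order 0.40), H9-C9 is 1.37 Å long (0.41), C5-O3 is 1.92 Å long (0.43).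

At 54% of that stretch the path is not yet at its end: the energy there lies 36.4 kcal/mol above the minimum at the product end of the path. The calculation finds a reaction energy of 8.3 kcal/mol in electronic energy between the minima at the two ends of the path at B3LYP-D3(BJ)/def2-SVP in the gas phase.

How high is the climb? The calculation offers a barrier of 48.9 kcal/mol in electronic energy above the minimum at the reactant end of the path at ωB97M-V/def2-TZVP//B3LYP-D3(BJ)/def2-SVP in the gas phase. Beside it stands a barrier of 44.7 kcal/mol in electronic energy above the minimum at the reactant end of the path at B3LYP-D3(BJ)/def2-SVP in the gas phase. The blind forecast of 42.0 kcal/mol for the barrier in electronic energy above the minimum at the reactant end of the path at B3LYP-D3(BJ)/def2-SVP in the gas phase came out 2.7 kcal/mol too low.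

On the place of the transition state, the blind forecast that the transition state would be central holds: the three forming and breaking bonds have made 54% of their change in bond order at the transition state, on average: by that measure (under 40% early, over 60% late) it is central; where it lies on the way, in per cent of the stretch, is another measure.

What of the sequence of C5-O3 and H9-O1? The blind forecast that C5-O3 would change before H9-O1 along the path stays open: the calculation does not settle it. C5-O3 and H9-O1 are about equally far along at the transition state.

How many stages does the path have? The blind forecast that the path would run in one stage holds: the path runs in one stage.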